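The bonds to make in `O=[C:6]=[CH2:9].CS[C:4]#[C:2]C>>CS[C:4]1=[C:2](C)[C:6](=O)[CH2:9]1` are C9-C4 and C6-C2. As drawn, from left to right, this step is a [2+2] cycloaddition of a ketene with an alkyne to a cyclobutenone. On the left stand two separate molecules. The ketene `[CH2:9]=[C:6]=O` is a chain of three heavy atoms, with the methylene carbon C9 doubly bonded to C6 and C6 doubly bonded to oxygen. The alkyne `C[C:2]#[C:4]SC` has C2 and C4 joined by a triple bond; C2 carries a methyl group, and C4 carries a sulfur atom that bears a second methyl group. On the right stands one molecule, `CS[C:4]1=[C:2](C)[C:6](=O)[CH2:9]1`, in which the methylene carbon is bonded to the sulfur-bearing carbon and the carbonyl carbon to the methyl-bearing carbon, closing a ring of four carbon atoms. C9-C6 drops to a single bond, and C2-C4 drops to a double bond. No pair of bonded atoms comes apart. Reaction energies are differences between the separate, relaxed molecules of the two sides; all energies are electronic energies in the gas phase; both levels are run on one set of geometries, from B3LYP-D3(BJ)/def2-SVP. At B3LYP-D3(BJ)/def2-SVP this step's reaction energy is -46.1 kcal/mol; at ωB97M-V/def2-TZVP it is -42.4 kcal/mol, a shift of +3.7 kcal/mol. Among the 76 steps counted for this class, the shift has its median at +2.2 kcal/mol; +0.3 kcal/mol to +3.5 kcal/mol holds eight of ten; this step is among those counted and lies over that span. On a further step of the class, its reaction energy at B3LYP-D3(BJ)/def2-SVP plus 2.2 kcal/mol stands for the one at ωB97M-V/def2-TZVP; 1.9 kcal/mol is the margin (how far that span reaches from its median); it is the shift's spread that the margin measures: how near either level comes to the true value is another matter. On this step: -46.1 kcal/mol plus 2.2 kcal/mol gives -43.9 kcal/mol, where ωB97M-V/def2-TZVP gives -42.4 kcal/mol, 1.5 kcal/mol away, inside the margin; a step beyond the span's end nearer the median can still lie inside the margin, which is the span's longer side.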